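`[BH3-:6][NH3+:7].C/[N:4]=[CH:9]/C1OCCO1`

H7-N4, H6-C9, H7-N7 and B6-H6 are the bonds to track in this step: `[BH3-:6][NH3+:7].C/[N:4]=[CH:9]/C1OCCO1>>[BH2:6][NH2:7].C[NH:4][CH2:9]C1OCCO1`. The step drawn here, read from left to right, is a transfer of two hydrogens from an amine borane to an imine.

On the left, the amine borane `[BH3-:6][NH3+:7]` has B6 joined to N7, drawn with a formal minus charge on B6 and a formal plus charge on N7. B6 carries three hydrogens, H6 among them, and N7 carries three, H7 among them. The imine `C/[N:4]=[CH:9]/C1OCCO1` has its double bond between N4 and C9. N4 bears a methyl group. C9 bears one hydrogen and a dioxolane ring, a five-membered ring of three carbons and two oxygens, attached through the carbon that stands between the two oxygens.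

H7-N4 and H6-C9 are new on the right; H7-N7 and B6-H6 are gone. H7 passes from N7 to N4, and H6 passes from B6 to C9, which puts the two hydrogens on neighbouring atoms of the imine. C9-N4 drops to a single bond. The amine `C[NH:4][CH2:9]C1OCCO1` has N4 bearing the methyl group, the former H7 and C9, and C9 is now a methylene carbon holding the former H6 and its original hydrogen, bonded to the ring. The other product, `[BH2:6][NH2:7]`, has two hydrogens on B6 and two on N7, and neither atom carries a formal charge.

A reaction energy is the difference between the separate, relaxed molecules of the two sides; the comparison is of electronic energies in the gas phase; both levels are run on one set of geometries, from B3LYP-D3(BJ)/def2-SVP. For this step the calculation gives a reaction energy of -31.5 kcal/mol at B3LYP-D3(BJ)/def2-SVP and of -29.3 kcal/mol at B3LYP-D3(BJ)/def2-TZVP, a shift of +2.2 kcal/mol. In this class, with 127 steps counted, the median shift is +1.1 kcal/mol and eight of ten fall between +0.5 kcal/mol and +1.8 kcal/mol; among those counted, this step lies over that span. With a further step of this class in hand, the reaction energy at B3LYP-D3(BJ)/def2-TZVP is estimated as the one at B3LYP-D3(BJ)/def2-SVP plus 1.1 kcal/mol, usually to within 0.7 kcal/mol, as far as that span reaches from the median; that margin is on the change of level alone. This step by the rule: -31.5 kcal/mol plus 1.1 kcal/mol comes to -30.4 kcal/mol; the calculation at B3LYP-D3(BJ)/def2-TZVP has -29.3 kcal/mol; the two values lie 1.1 kcal/mol apart, outside the margin.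

How often such an estimate holds was counted on some computed cases of the class; for further cases it may hold less often.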